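Let us put the whole step on the board: `Cc1oc(C)c(C(/[CH:8]=[CH:7]/c2c3ccccc3[nH]c2)=O)c1.[CH:1]1=[CH:9][CH:2]=[CH:3]C1.C1CCCCC1NC(=S)Nc1cc(C(F)(F)F)cc(c1)C(F)(F)F>>[C@@H:8]1([C@H:7](c2c[nH]c3ccccc23)[C@@H:1]2C[C@H:3]1[CH:2]=[CH:9]2)C(=O)c1cc(C)oc1C.C1CC(CCC1)NC(Nc1cc(cc(c1)C(F)(F)F)C(F)(F)F)=S`. We begin with C8 and C7 in the substrate. C8 carries a ketone carbonyl, and on the far side of that carbonyl sits a furan ring with two methyl groups. C7 carries an indole ring, bonded through a carbon of its five-membered ring. Each of these two alkene carbons also has one hydrogen. In the cyclopentadiene, C1 and C3 are the outer carbons of the diene, and a methylene group links them; C9 and C2 stand between them and carry one hydrogen each. The aryl cyclohexyl thiourea stands unchanged on both sides of the arrow, with two trifluoromethyl groups on its aryl ring.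

As drawn, the step is a Diels-Alder reaction of an unsaturated carbonyl compound with a thiourea beside it.

Now the bookkeeping. Two bonds form: C7-C1 and C8-C3. C8-C7 becomes a single bond. Within the cyclopentadiene, C1-C9 and C2-C3 each drop to a single bond, and C9-C2 becomes double. The methylene group links C1 and C3 in the product as well, now as a one-carbon bridge.

So what do we want to ask? C7 and C8 differ in what they carry: one has the indole ring, the other the carbonyl. Does that difference show in the two new bonds at the saddle point? Which of them is the longer there? A neural network potential named OrbMol v2 yielded the energies and geometries. The potential aims to copy ωB97M-V/def2-TZVPD. Energies and geometries both include a correction from a small network trained on related steps at the potential's target DFT level.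

C8-C3 in the transition structure, 2.24 Å, is longer than C7-C1, 2.18 Å. Beside these distances we set C7-C1 at 1.57 Å at the product end and C8-C3 at 1.57 Å at the path's end.

How much bonding do the transition-state distances carry, and what has become of the drawn double bonds? The bond orders are of Wiberg's kind, by GFN2-xTB. The two new bonds show a bond order of 0.32 for C7-C1 at the saddle and a bond order of 0.27 for C8-C3. The three drawn double bonds carry a bond order of 1.38 for C8-C7, a bond order of 1.47 for C1-C9 and a bond order of 1.49 for C2-C3. The bond drawn single in the cyclopentadiene has a bond order of 1.38 for C9-C2.

Now the energies. Gas-phase electronic energy is meant, counted from the minimum at the start of the path; at the reactant end the molecules form a single complex. How high is the barrier for this step? The calculation returns a barrier that comes to 20.0 kcal/mol. And what lies on the product side of it? The step comes with a -20.2 kcal/mol reaction energy between the minima at either end, the products lying together as one complex. The barrier counts from one conformer and arrangement of the partners, and a lower one may exist. Not drawn is a hydrogen bond at all three points, from a hydrogen on nitrogen of the aryl cyclohexyl thiourea to a carbonyl oxygen. A hydrogen bond that is not drawn joins another hydrogen on nitrogen of the aryl cyclohexyl thiourea to a carbonyl oxygen at all three points. The carbonyl group on the alkene lies under the diene (endo), and the other approach is not told here.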